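`CC(C)(C)[C:7]#[CH:1].C[S:4][OH:8]>>CC(C)(C)/[CH:7]=[CH:1]/[S@:4](C)=[O:8]`

`FC(F)(F)[C:7]#[CH:1].C[S:4][OH:8]>>C[S@@:4](/[CH:1]=[CH:7]/C(F)(F)F)=[O:8]`

Each of the two reactions drawn here, read from left to right, is a syn addition of a sulfenic acid to an alkyne over five centres, giving the vinyl sulfoxide.

The tert-butyl member and the trifluoromethyl member share one partner, a sulfenic acid in which S4 carries a methyl group and the hydroxyl group O8-H8. The other molecule in each is a terminal alkyne, with a hydrogen on C1 and a substituent on C7. In both members two bonds form, C7-H8 and C1-S4, and one breaks, O8-H8; the C7-C1 triple bond of the alkyne is drawn as a double bond in the product, and so is the S4-O8 single bond of the sulfenic acid. The one group that is changed sits on C7: the tert-butyl member has a tert-butyl group there, and the trifluoromethyl member a trifluoromethyl group. C7 is itself a reacting atom, the one that takes up H8, and the group is bonded directly to it. Each product has S4 bonded to the methyl group, O8 and C1, and C7 bonded to the former H8 and the varied group.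

Both members' barriers are counted from the separated molecules; both kinds of energy are computed on one set of geometries, optimised at B3LYP-D3(BJ)/def2-SVP, with the harmonic frequencies from there; all barriers here come from one level, B3LYP-D3(BJ)/def2-SVP, in the gas phase; two barriers that lie 1.0 kcal/mol or less apart count as too close to call; the zero-point-corrected energy is the electronic energy plus the zero-point energy of the harmonic vibrations. In electronic energy the calculation gives 9.5 kcal/mol for the tert-butyl member and 3.3 kcal/mol for the trifluoromethyl member; the gap is 6.2 kcal/mol, and the lower barrier is the trifluoromethyl member's. The tert-butyl member's barrier stands at 8.0 kcal/mol and the trifluoromethyl member's at 3.1 kcal/mol in the zero-point-corrected energy: the two lie 4.9 kcal/mol apart, and the trifluoromethyl member has the lower barrier. The change from electronic energy to the zero-point-corrected energy moves the tert-butyl member's barrier by -1.5 kcal/mol and the trifluoromethyl member's by -0.2 kcal/mol; the gap, the trifluoromethyl member's barrier less the tert-butyl member's, goes from -6.2 kcal/mol to -4.9 kcal/mol: a move of 1.3 kcal/mol. Among 270 counted pairs that 194 reactions of the class form, the sizes of the moves have these medians: 1.3 kcal/mol for a barrier, 0.2 kcal/mol for a gap; for eight of ten gaps the move is 0.4 kcal/mol or less; where the gap is called in electronic energy, in 116 pairs, the order holds in the zero-point-corrected energy in 110, turns in none and is too close to call in 6; this pair is among those counted. With a further pair of the class in view, the gap in the zero-point-corrected energy is estimated as the gap in electronic energy, plus or minus 0.4 kcal/mol in eight cases of ten; against a gap's 0.2 kcal/mol, a barrier's own median move is 1.3 kcal/mol: twice as much or more; what is counted is what the change of the kind of energy does to a pair's gap, not the error of the harmonic treatment. The gap of this pair moves by 1.3 kcal/mol, which lies beyond the 0.4 kcal/mol that covers eight cases of ten; the pair's order holds: the trifluoromethyl member has the lower barrier in electronic energy and in the zero-point-corrected energy.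

How often such an estimate holds was counted on some computed cases of the class; for further cases it may hold less often.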